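Let us put the chain on the board, `[H]/[N:6]=[N:3]/[N:2]=[C:9](\C)N`, and read it from one end to the other. C9 carries a methyl group and an amino group and is doubly bonded to N2. N2 is singly bonded to N3, N3 is doubly bonded to N6, and N6 bears the one hydrogen at the end of the chain. The product is `C[C:9]1(N)[NH:6][N:3]=[N:2]1`. Between these two drawings C9-N6 forms, and a ring closes. As drawn, C9-N2 drops to a single bond, N2-N3 rises to a double bond, and N3-N6 drops to a single bond. In the product C9 has four single bonds: to the methyl group, to the amino group, to N2 and to N6.

What would somebody say who has only these drawings? The forecaster pictured the lone pair on the terminal nitrogen attacking the imine carbon. It reasoned that the only other motion needed is a turn about the central single bond of the chain, and that so soft a motion should merge with the closure and not appear as a separate stage. The forecaster thought that the amino group would make the imine carbon a poorer target for attack and thereby raise the barrier. It reasoned that the energy change over the whole step should be close to balanced, so the transition state should sit near the middle of the path. The barrier was expected to be that of an internal attack by nitrogen on such a carbon.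

Now we walk along the computed path, and we need two conventions on the board. For the energies, what follows is electronic energy at B3LYP-D3(BJ)/def2-SVP in the gas phase wherever nothing else is named, with each barrier counted from the minimum at the reactant end of the path. For the bonds, bond orders are Wiberg bond orders in the IAO basis.

We keep our eyes on the gap between C9 and N6, and we begin at the reactant end of the stretch: 3% into the stretch of the path in which the bonds change, the electronic energy at B3LYP-D3(BJ)/def2-SVP in the gas phase stands at 13.2 kcal/mol above the minimum at the reactant end of the path; C9-N6 is 2.39 Å long (bond order 0.09). Where is the top? In the calculation, the transition state lies at 62% of the stretch of the path in which the bonds change. At that top the reacting atoms form a ring of four atoms. The climb to it comes out as a barrier in electronic energy above the minimum at the reactant end of the path at B3LYP-D3(BJ)/def2-SVP in the gas phase that comes to 24.2 kcal/mol. Right beside it we write the value from the second method on the same geometries, a barrier in electronic energy above the minimum at the reactant end of the path at ωB97M-V/def2-TZVP//B3LYP-D3(BJ)/def2-SVP in the gas phase that comes to 22.5 kcal/mol.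

What does the new bond look like near the product end? There, 98% into the stretch of the path in which the bonds change, the electronic energy at B3LYP-D3(BJ)/def2-SVP in the gas phase stands at 17.4 kcal/mol above the minimum at the reactant end of the path; C9-N6 is 1.59 Å long (bond order 0.83). At this level, and up to this point of the path, the step runs more uphill than the near balance that the forecaster expected.

That leaves the three marks against the blind reading. On the height of the climb, the blind forecast of 21.0 kcal/mol for the barrier in electronic energy above the minimum at the reactant end of the path at B3LYP-D3(BJ)/def2-SVP in the gas phase was 3.2 kcal/mol too low. The blind forecast that the transition state would be central holds: judged by how far the bond changes have come, the transition state is central. Concerning the number of stages, the forecast that the path would run in one stage holds: the path has a single stage.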